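Question: for the rearrangement `c1coc([C:7]([O:3][CH2:9][CH:2]=[CH2:5])=[CH2:1])n1>>c1coc([C:7](=[O:3])[CH2:1][CH2:5][CH:2]=[CH2:9])n1`, how high is the barrier, how long are the two changing bonds at the transition state, and where along the path does that transition state lie?

The forecaster could see the drawn structures of `[CH2:5]=[CH:2][CH2:9][O:3][C:7](=[CH2:1])c1ncco1` and `[CH2:9]=[CH:2][CH2:5][CH2:1][C:7](=[O:3])c1ncco1`, the list of bonds that change, the chair shape of the ring asked about, the level and the medium. It could see no energy, no length and no bond order from the calculation. The structures themselves say this. O3 joins the allyl carbon C9 to C7, and C7 carries both the oxazole ring and the terminal methylene C1. C1-C5 forms and O3-C9 breaks. C7-O3 rises to a double bond, as does C9-C2, while C1-C7 drops to a single bond and so does C2-C5. At the transition state the reacting atoms form a ring of six atoms in a chair.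

The forecaster reasoned that the heteroaryl ring on C7 would stabilise the developing carbonyl by conjugation. It expected this to trim the barrier somewhat below what it assumed for an unsubstituted allyl vinyl ether, and it thought that the chair path should be the easier of the two possible shapes. The forecaster assumed that nothing on the plain allyl part would bias the breaking end. It expected the breaking of the carbon-oxygen bond to run a little ahead of the making of the carbon-carbon bond, so that the forming contact should be the longer of the two partial bonds. On the position, the forecaster thought that the stable ketone product should pull the transition state toward the reactant side. It judged that the stretching of the oxygen-carbon bond would offset this, and its guess was central.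

Now to the optimised saddle point, which has a single imaginary frequency of 484i cm-1. The forming contact comes out as C1-C5 measuring 2.30 Å at the transition state, against C1-C5 measuring 1.55 Å at the product end of the path. On this length, the blind forecast of 2.22 Å for C1-C5 at the transition state was 0.08 Å too short, which counts as a hit. The breaking bond starts with O3-C9 measuring 1.44 Å at the reactant end of the path and shows O3-C9 measuring 1.87 Å at the transition state. The forecast of 1.95 Å for O3-C9 was 0.08 Å too long, which counts as a hit.

How far have the bonds come? A convention is needed here: charges are IAO charges and bond orders are Wiberg bond orders in the IAO basis, at B3LYP-D3(BJ)/def2-SVP. By that measure C1-C5 has made 34% of its change in bond order at the transition state, and O3-C9 has made 48% of its change in bond order. Across the pair, the two forming and breaking bonds have made 41% of their change in bond order on average, and the ring as a whole has a synchronicity of 0.82 at the transition state. As for the path, the path runs in one stage. Regarding the position of the saddle point, the blind forecast that the transition state would be central holds: the transition state is central.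

What remains is the energy, and for it the level is ωB97M-V/def2-TZVP//B3LYP-D3(BJ)/def2-SVP in the gas phase and the energies are given in electronic energy, unless something else is named; a barrier is counted from the reactant at its lowest located minimum. The rearrangement has a -19.4 kcal/mol reaction energy in electronic energy between the separate, relaxed molecules of the two sides at ωB97M-V/def2-TZVP//B3LYP-D3(BJ)/def2-SVP in the gas phase. The climb to the chair saddle point is a barrier in electronic energy above the reactant at its lowest located minimum at ωB97M-V/def2-TZVP//B3LYP-D3(BJ)/def2-SVP in the gas phase that comes to 28.6 kcal/mol. For that height, the blind forecast of 27.0 kcal/mol for the barrier in electronic energy above the reactant at its lowest located minimum at ωB97M-V/def2-TZVP//B3LYP-D3(BJ)/def2-SVP in the gas phase was 1.6 kcal/mol too low, which counts as a hit.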